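How close can somebody come to this transition state from the structures alone?

Let us begin with what the forecaster could see and what it could not. It had the two structures, the bonds that change, the level and the medium, and it had no number from the calculation at all. Here is the step as drawn: `[CH:2]#[N+:3][S-:1].C[C:5](C)=[CH:7]c1ccc(Cl)cc1>>C[C:5]1(C)[CH:2]=[N:3][S:1][C@H:7]1c1ccc(Cl)cc1`. As drawn, from left to right, this step is a 1,3-dipolar cycloaddition of a nitrile sulfide to an alkene. Partner A is `[CH:2]#[N+:3][S-:1]`, which bears S1, C2 and N3, and partner B is `C[C:5](C)=[CH:7]c1ccc(Cl)cc1`, which bears C5 and C7.

Read the drawing first. Two bonds form, C2-C5 and S1-C7. C5 carries two methyl groups, and C7 carries the chlorinated aryl ring and one hydrogen. C5-C7 drops to a single bond, and C2-N3 drops from a triple to a double bond. The product is a five-membered ring.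

From these structures the forecaster reasoned toward a barrier. It reasoned that partner A would have to bend its linear skeleton toward the alkene. It argued that the two methyl groups and the aryl ring would raise the cost of distortion and approach. It expected that counting from the complex of the two partners would add somewhat to the height.

On the lengths, the forecaster pictured two contacts of unequal reach. It expected C2-C5 to be the shorter one at the saddle point. It thought that C7 would tolerate a long contact with S1 because benzylic character there would be stabilised. It reasoned that sulfur was a large atom, so its partial bond should be noticeably longer than the carbon-carbon one. For the overall look, the forecaster expected a central transition state, with bond development roughly midway and the ring still open.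

Now to the calculation itself. The path runs in one stage. For the energies, the level is M06-2X/def2-TZVP//B3LYP-D3(BJ)/def2-SVP in the gas phase and the energies are given in electronic energy, unless something else is named; a barrier is counted from the complex of the two partners. Start with the height of the saddle point. The barrier in electronic energy above the complex of the two partners in the gas phase, always with the saddle point and the minima on both sides as optimised at B3LYP-D3(BJ)/def2-SVP, comes to 13.7 kcal/mol at B3LYP-D3(BJ)/def2-SVP, 13.4 kcal/mol at PBE0-D3(BJ)/def2-TZVP, 17.9 kcal/mol at ωB97M-V/def2-TZVP, 18.5 kcal/mol at ωB97X-D/def2-TZVP and 18.5 kcal/mol at M06-2X/def2-TZVP. The blind forecast of 14.0 kcal/mol for the barrier in electronic energy above the complex of the two partners at M06-2X/def2-TZVP//B3LYP-D3(BJ)/def2-SVP in the gas phase lies 4.5 kcal/mol under the calculated value.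

The cost of reshaping the partners comes next, and the electronic distortion energy of partner B at B3LYP-D3(BJ)/def2-SVP in the gas phase, 7.5 kcal/mol, is smaller than that of partner A, 13.1 kcal/mol. Against that stands an electronic interaction energy of -14.5 kcal/mol between the two distorted partners at the transition state at B3LYP-D3(BJ)/def2-SVP in the gas phase. Between the frontier orbitals of the two partners, the gap from the HOMO of partner A to the LUMO of partner B at B3LYP-D3(BJ)/def2-SVP, 5.3 eV, and the gap from the HOMO of partner B to the LUMO of partner A at B3LYP-D3(BJ)/def2-SVP, 5.4 eV, are about the same. Over the whole step the calculation has a -39.7 kcal/mol reaction energy in electronic energy between the minima at the two ends of the path at M06-2X/def2-TZVP//B3LYP-D3(BJ)/def2-SVP in the gas phase.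

Now look at the geometry of the saddle point, one new bond at a time. The optimised structure has C2-C5 at 2.19 Å at the transition state. The forecast of 2.25 Å for C2-C5 is 0.06 Å longer than the calculated value and counts as a hit. For the sulfur end the structure has S1-C7 at 2.97 Å. The forecast of 2.60 Å for S1-C7 is 0.37 Å shorter than the calculated value. For scale, the path ends with C2-C5 at 1.52 Å at the product end of the path and S1-C7 at 1.86 Å.

Lengths alone leave open how much bonding is present, so we turn to bond orders. The charges are IAO charges and the bond orders are of Wiberg's kind, in the IAO basis, at B3LYP-D3(BJ)/def2-SVP. The two new bonds show a C2-C5 bond order of 0.29 at the transition state and an S1-C7 bond order of 0.20. The two bonds of the old skeletons show a C2-N3 bond order of 2.22 and a C5-C7 bond order of 1.53. As for sequence, along the path C2-C5 changes before S1-C7. How far have the new bonds come? C2-C5 stands at 30% of its change in bond order at the transition state, and S1-C7 stands at 21% of its change in bond order. The two forming bonds have made 25% of their change in bond order on average. The blind forecast that the transition state would be central does not hold: this is an early transition state.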